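`CO[C:7](=[CH2:6])[O:5][CH2:2][C:3]#[C:4]c1ccc(F)cc1>>CO[C:7]([CH2:6][C:4](c1ccc(F)cc1)=[C:3]=[CH2:2])=[O:5]`

`CO[C:7](=[CH2:6])[O:5][CH2:2][C:3]#[C:4]C1CCCC1>>CO[C:7]([CH2:6][C:4](C1CCCC1)=[C:3]=[CH2:2])=[O:5]`

The two reactions drawn here belong to one class: read from left to right, each is a propargyl Claisen-type [3,3]-sigmatropic rearrangement to an allene.

The single change between the two structures is the group on C4: a 4-fluorophenyl ring in the 4-fluorophenyl member, a cyclopentyl ring in the cyclopentyl member. Each reactant is a ketene acetal. Its C6 is a terminal methylene carbon, double-bonded to C7, and C7 carries a methoxy group and O5. A propargylic chain runs on from O5: O5 is joined to the methylene carbon C2, C2 to C3, and C3 by a triple bond to C4. In both members the same bonds change. C6-C4 forms and O5-C2 breaks. C7-O5 rises to a double bond, C2-C3 rises to a double bond, C6-C7 drops to a single bond, and C3-C4 drops to a double bond. The reacting atoms C2, C3, C4, O5, C6 and C7 form a ring of six atoms at the transition state. The varied group stands directly on one of these atoms, C4, an end of the new bond. In the 4-fluorophenyl ring, the fluorine sits on the ring carbon opposite the one bonded to C4. Each product is an allene, with double bonds from C2 to C3 and from C3 to C4. In it, the methylene carbon C6 links C4 to C7, which is the carbonyl carbon of a methyl ester with O5 as its carbonyl oxygen.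

Either member's barrier starts from the reactant at its lowest located minimum; the barriers are given in electronic energy, all of them at B3LYP-D3(BJ)/def2-SVP; each structure is the one optimised in the gas phase, with the solvent model added by a single-point calculation; which barrier is the lower is said only for gaps over 1.0 kcal/mol.

In the gas phase one finds a barrier of 20.7 kcal/mol for the 4-fluorophenyl member and of 22.0 kcal/mol for the cyclopentyl member; between the two lies a gap of 1.3 kcal/mol, the 4-fluorophenyl member being the lower.

In a conductor-like polarizable continuum model of acetonitrile the calculation gives 20.9 kcal/mol for the 4-fluorophenyl member and 22.2 kcal/mol for the cyclopentyl member: the two lie 1.3 kcal/mol apart, and the 4-fluorophenyl member has the lower barrier.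

The barriers move by +0.2 kcal/mol for the 4-fluorophenyl member and by +0.2 kcal/mol for the cyclopentyl member between the gas phase and the conductor-like model of acetonitrile; the gap, the cyclopentyl member's barrier less the 4-fluorophenyl member's, stays at +1.3 kcal/mol: unchanged to the tenth.

Among 100 counted pairs that 73 reactions of the class form, by size, the median move is 0.4 kcal/mol for a barrier and 0.4 kcal/mol for a gap, and eight gaps of ten move by 0.7 kcal/mol or less; taken over the 77 pairs whose gap is called in the gas phase: the same order in the conductor-like model of acetonitrile in 75, the other order in none, too close to call in 2; the class's count takes in this pair too.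

As for a further pair of this class, take the gap in the gas phase as the estimate of the gap in the conductor-like model of acetonitrile, usually to within 0.7 kcal/mol; a single barrier moves no further here than a gap: 0.4 kcal/mol in the median against 0.4 kcal/mol; these numbers are on the change of medium alone, not on how true the continuum model is.

With 0.0 kcal/mol, the move of this pair's gap lies within the allowance of 0.7 kcal/mol; the pair's order holds: the 4-fluorophenyl member has the lower barrier in the gas phase and in the conductor-like model of acetonitrile.

How often such an estimate holds was counted on some computed cases of the class; for further cases it may hold less often.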